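Which groups sit on the reacting atoms? Take the fluoro member, `F/[CH:8]=[CH:4]/[CH2:7][Si:5](F)(F)F`, as an example. Si5 carries three fluorine atoms and is bonded to the methylene carbon C7. C7 is bonded to C4, a carbon with one hydrogen, and C4 is joined by a double bond to C8. C8 carries one hydrogen and the fluorine atom that gives the member its name.

What happens to this chain? The reaction as drawn is `F/[CH:8]=[CH:4]/[CH2:7][Si:5](F)(F)F>>F[C@H:8]([CH:4]=[CH2:7])[Si:5](F)(F)F`. The silicon atom passes from one end of the three-carbon chain to the other. The new bond Si5-C8 forms and Si5-C7 breaks. C4-C8 drops to a single bond, and C7-C4 rises to a double bond. All eight members share these changes, with the same labels on the same four atoms.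

What differs from member to member? Only the group on C8, the carbon that takes up silicon. C7, the carbon that gives up silicon, carries two hydrogens in every member, and Si5 keeps its three fluorine atoms. In the chloro member, `F[Si:5](F)(F)[CH2:7]/[CH:4]=[CH:8]/Cl`, a halogen atom stands directly on C8, as in the fluoro member. In `C/[CH:8]=[CH:4]/[CH2:7][Si:5](F)(F)F`, `CC(C)(C)/[CH:8]=[CH:4]/[CH2:7][Si:5](F)(F)F` and `FC(F)(F)/[CH:8]=[CH:4]/[CH2:7][Si:5](F)(F)F`, C8 is bonded to a carbon with only single bonds: that carbon holds three hydrogens in the methyl member, three methyl groups in the tert-butyl member and three fluorine atoms in the trifluoromethyl member. In `N#C/[CH:8]=[CH:4]/[CH2:7][Si:5](F)(F)F`, the carbon on C8 is triple-bonded to nitrogen. Two members bear rings, `COc1ccc(/[CH:8]=[CH:4]/[CH2:7][Si:5](F)(F)F)cc1` and `F[Si:5](F)(F)[CH2:7]/[CH:4]=[CH:8]/c1ccco1`: the 4-methoxyphenyl member has a six-membered carbon ring with a methoxy group opposite its point of attachment, and the 2-furyl member has a five-membered ring that contains oxygen. Each ring is bonded to C8 through a carbon atom.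

How high is the barrier, and how much does it change with the group on C8? Unless something else is named, an energy here is an electronic energy at ωB97M-V/def2-TZVP on geometries from B3LYP-D3(BJ)/def2-SVP in the gas phase, and a barrier is counted from the reactant at its lowest located minimum. In the calculation, the highest barrier in electronic energy above the reactant at its lowest located minimum at ωB97M-V/def2-TZVP//B3LYP-D3(BJ)/def2-SVP in the gas phase in the series is 53.2 kcal/mol, for the fluoro member. A further value is a barrier of 50.2 kcal/mol in electronic energy above the reactant at its lowest located minimum at ωB97M-V/def2-TZVP//B3LYP-D3(BJ)/def2-SVP in the gas phase for the chloro member. Among the remaining members, the barrier in electronic energy above the reactant at its lowest located minimum at ωB97M-V/def2-TZVP//B3LYP-D3(BJ)/def2-SVP in the gas phase for the 4-methoxyphenyl member, 47.9 kcal/mol, and that for the methyl member, 47.2 kcal/mol, are about the same. Next, the barrier in electronic energy above the reactant at its lowest located minimum at ωB97M-V/def2-TZVP//B3LYP-D3(BJ)/def2-SVP in the gas phase for the tert-butyl member, 47.0 kcal/mol, and that for the trifluoromethyl member, 46.5 kcal/mol, are about the same. The last pair brings in the cyano group and the furan ring: the barrier in electronic energy above the reactant at its lowest located minimum at ωB97M-V/def2-TZVP//B3LYP-D3(BJ)/def2-SVP in the gas phase for the cyano member, 47.0 kcal/mol, and that for the 2-furyl member, 47.8 kcal/mol, are about the same. The eight barriers cover a range of 6.7 kcal/mol between the lowest and the highest value of the barrier in electronic energy above the reactant at its lowest located minimum at ωB97M-V/def2-TZVP//B3LYP-D3(BJ)/def2-SVP in the gas phase in the series.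

Where on the path does the transition state stand? The bond orders are of Wiberg's kind, in the IAO basis, at B3LYP-D3(BJ)/def2-SVP. By those orders, the transition state is central in all eight members.

Which of the two silicon-carbon bonds has come further? The 2-furyl member serves as a case in detail: Si5-C8 has covered 39% of the way to its product bond order at the transition state of the 2-furyl member, and Si5-C7 has covered 67% of the way to its product bond order. For the other ring, at the transition state of the 4-methoxyphenyl member, Si5-C7 is further along than Si5-C8. The cyano group gives a like answer: at the transition state of the cyano member, Si5-C7 is further along than Si5-C8. With three fluorine atoms on the carbon next to C8, Si5-C7 is further along than Si5-C8 at the transition state of the trifluoromethyl member. For the halogen on C8 in the second of those members, at the transition state of the chloro member, Si5-C8 is less advanced than Si5-C7.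

How far apart in energy do the two sides of the reaction lie? For the two halogen members, the calculation finds a reaction energy for the fluoro member of 8.7 kcal/mol in electronic energy between the separate, relaxed molecules of the two sides at ωB97M-V/def2-TZVP//B3LYP-D3(BJ)/def2-SVP in the gas phase and a reaction energy for the chloro member of 4.8 kcal/mol in electronic energy between the separate, relaxed molecules of the two sides at ωB97M-V/def2-TZVP//B3LYP-D3(BJ)/def2-SVP in the gas phase. Where C8 bears the methyl or the tert-butyl group, the reaction shows a reaction energy for the methyl member of 3.8 kcal/mol in electronic energy between the separate, relaxed molecules of the two sides at ωB97M-V/def2-TZVP//B3LYP-D3(BJ)/def2-SVP in the gas phase and a reaction energy for the tert-butyl member of 3.7 kcal/mol in electronic energy between the separate, relaxed molecules of the two sides at ωB97M-V/def2-TZVP//B3LYP-D3(BJ)/def2-SVP in the gas phase. Beside them stand a reaction energy for the trifluoromethyl member of 3.2 kcal/mol in electronic energy between the separate, relaxed molecules of the two sides at ωB97M-V/def2-TZVP//B3LYP-D3(BJ)/def2-SVP in the gas phase and a reaction energy for the cyano member of 6.3 kcal/mol in electronic energy between the separate, relaxed molecules of the two sides at ωB97M-V/def2-TZVP//B3LYP-D3(BJ)/def2-SVP in the gas phase. The two members with a ring show a reaction energy for the 4-methoxyphenyl member of 5.5 kcal/mol in electronic energy between the separate, relaxed molecules of the two sides at ωB97M-V/def2-TZVP//B3LYP-D3(BJ)/def2-SVP in the gas phase and a reaction energy for the 2-furyl member of 7.0 kcal/mol in electronic energy between the separate, relaxed molecules of the two sides at ωB97M-V/def2-TZVP//B3LYP-D3(BJ)/def2-SVP in the gas phase.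

Does the reaction energy go along with the barrier here? Among the eight members, in eleven of the thirteen pairs that differ in both, the lower barrier in electronic energy above the reactant at its lowest located minimum at ωB97M-V/def2-TZVP//B3LYP-D3(BJ)/def2-SVP in the gas phase goes with the lower reaction energy between the separate, relaxed molecules of the two sides, in the other two with the higher; in two further pairs the barrier differs though the reaction energy does not.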